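The bonds to be made and broken in `C[CH:3](O)[N:1]=[CH2:9]>>C[C:3](O)=[N+:1]=[CH-:9].[H][H]` are named by their labels: H9-H3 forms, C9-H9 and C3-H3 break, and C3-N1 rises to a double bond. In this step, as in every member of its class, a hydrogen-hydrogen bond forms, two carbon-hydrogen bonds break and a carbon-nitrogen single bond becomes a double bond; the members are steps that start from one molecule, all from two public data sets and recomputed here. The sorting looks at the changing bonds and at which of them share an atom, at nothing beyond in the molecule; the members hold up to 7 non-hydrogen atoms.

The reactant `[CH2:9]=[N:1][CH:3](C)O` is an imine with a terminal methylene group and no formal charge. Its five non-hydrogen atoms are C9, N1, C3, a methyl carbon and a hydroxyl oxygen. C9 carries H9 and one other hydrogen, and a double bond joins it to N1. N1 carries no hydrogen and is joined to C3 by a single bond. C3 is a saturated carbon whose four substituents are N1, a methyl group, a hydroxyl group and H3. The two hydrogens that meet stand on different carbons, H3 on C3 and H9 on C9, with N1 between those carbons in a chain of three atoms. One molecule gives two. Dihydrogen, `[H][H]`, holds H9 and H3. In the other product, `[CH-:9]=[N+:1]=[C:3](C)O`, N1 has a double bond to each of C3 and C9 and a formal positive charge; C9 now bears one hydrogen and a formal negative charge, and C3 bears no hydrogen.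

Counted from the minimum at the reactant end of the path: electronic energies, gas phase, geometries from B3LYP-D3(BJ)/def2-SVP throughout. At M06-2X/def2-TZVP this step's barrier is 74.3 kcal/mol, at ωB97M-V/def2-TZVP 73.4 kcal/mol: a move by -0.9 kcal/mol. The class's own record, 49 steps computed alike: a median move of +0.1 kcal/mol, eight of ten from -0.5 kcal/mol to +0.5 kcal/mol: this step lies under the lower end of that span. A small median move, +0.1 kcal/mol: the allowance is what to mind; what carries over to a next step computed alike is the barrier at M06-2X/def2-TZVP plus the class's median, with an allowance of 0.6 kcal/mol, as an estimate of the barrier at ωB97M-V/def2-TZVP: eight of ten or more of the counted steps lay inside. Taken as it is, this step's barrier at M06-2X/def2-TZVP misses the one at ωB97M-V/def2-TZVP by 0.9 kcal/mol; once the median is added the distance is 1.0 kcal/mol (the sum: 74.4 kcal/mol): outside the allowance; for this one step adding the median widens the miss. The 49 steps counted include this step.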